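The forecaster pictured a single concerted cyclic change on seeing `[O:3]([C:2](=[O:8])C)[C@:7](c1ccccc1)([CH:5]1CCCC1)C(N[C@@H]1[C@@H]2[C@H]1CN(Cc1cccs1)C2)=O>>[OH:8][C:2](=[O:3])C.c1(ccccc1)[C:7](C(N[C@H]1[C@@H]2CN(C[C@@H]21)Cc1sccc1)=O)=[C:5]1CCCC1`: the carbonyl oxygen O8 would reach across for H5 on C5. The reaction is a loss of acetic acid from an acetate. C7 is bonded to O3, C5, a phenyl ring and the amide carbonyl carbon. As drawn, O8-H5 forms, while O3-C7 and C5-H5 break. C2-O8 becomes a single bond, and C2-O3 rises to a double bond. In the products, acetic acid carries the former H5 on O8, and C7 and C5 are joined by a double bond.

The forecaster expected a strongly polarised saddle point with a partial cation at C7. It reasoned that cleavage of O3-C7 would be more advanced than the hydrogen transfer, giving an ion-pair-like acetate. The forecaster reasoned that the phenyl ring on tertiary C7 would stabilise positive charge by conjugation, and that this would bring the barrier below that of a simple tertiary alkyl acetate. The neighbouring amide carbonyl should withdraw electrons and oppose the cation, and the forecaster judged that this would give back some of that gain. The forecaster judged that a tetrasubstituted, conjugated alkene would help, and it thought twisting would limit the benefit. The cyclopentyl hydrogen was thought to be reasonably accessible to the carbonyl oxygen. For the geometry, the forecaster reasoned that the hydrogen transfer would be not very advanced at the transition state. Because the acetate should be quite basic there, H5 would sit roughly central between C5 and O8, slightly nearer C5. The forecaster concluded with one figure for the barrier and one length each for C5-H5 and O8-H5.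

A neural network potential named OrbMol v2 supplied both energies and geometries. The potential was built to copy ωB97M-V in def2-TZVPD. Every electronic energy includes a correction from a small network taught on similar steps at the potential's target DFT level. The scale is gas-phase electronic energy, from the starting minimum. How high is the step? The computation shows an activation barrier of 41.3 kcal/mol. The blind guess of 36.0 kcal/mol for the barrier proved 5.3 kcal/mol too low. The step comes with an energy change of -0.6 kcal/mol, from one end of the path to the other, the products staying together as one complex. The barrier rests on a single starting conformer.

Now the geometry, beginning with the bond to the acetate oxygen. The optimised structures show O3-C7 measuring 1.46 Å in the path's first minimum and an O3-C7 distance of 2.36 Å at the transition state. Bond orders are of Wiberg's kind, by GFN2-xTB. Around the acetate carbon, the saddle point has C2-O8 with a bond order of 1.46 in the transition structure and C2-O3 with a bond order of 1.46. The bonds at C7 show O3-C7 with a bond order of 0.13 and C7-C5 with a bond order of 1.26. H5 itself shows C5-H5 with a bond order of 0.61 and O8-H5 with a bond order of 0.18.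

What remains is the position of H5. Its bond to carbon has C5-H5 measuring 1.09 Å at the reactant end and a C5-H5 distance of 1.18 Å at the saddle. The guess of 1.28 Å for C5-H5 lay 0.10 Å too long. Its bond to oxygen has O8-H5 of length 0.98 Å at the end of the path and an O8-H5 distance of 1.57 Å in the transition state. The guess of 1.34 Å for O8-H5 proved 0.23 Å too short. Zero-point energy is not part of the electronic energies, and a hydrogen moves in this step. A hydrogen bond that is not drawn joins a hydrogen on nitrogen to O3 at all three points.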